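Start at the reactant end of the path and read the two molecules as drawn: `CC(=O)[C:3]#[N+:8][O-:1].C[C:4]#[C:9]C(F)F>>CC(=O)[c:3]1[n:8][o:1][c:9](C(F)F)[c:4]1C`. You have two partners in front of you. The first is `CC(=O)[C:3]#[N+:8][O-:1]`. Its C3 carries an acetyl group and is joined to N8 by a triple bond. N8 bears the formal plus charge, and it is bonded to O1, which bears the formal minus charge. So you can read C3, N8 and O1 as a chain of three atoms with a carbon at one end and an oxygen at the other. The second partner is `C[C:4]#[C:9]C(F)F`. Its C4 and C9 are joined by a triple bond, with a methyl group on C4 and a difluoromethyl group on C9.

What kind of step is this? As drawn, from left to right, this step is a 1,3-dipolar cycloaddition of a nitrile oxide to an alkyne.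

Now read the right-hand side, `CC(=O)[c:3]1[n:8][o:1][c:9](C(F)F)[c:4]1C`. C3 is bonded to C4 there, and O1 is bonded to C9, so C3-C4 and O1-C9 are the two bonds that form. The drawn product holds a ring of five atoms. Going round it, you meet C3, N8, O1, C9 and C4. The acetyl group stays on C3, the methyl group on C4 and the difluoromethyl group on C9. Nothing leaves: every atom of both partners is still there on the right, and the formal charges on N8 and O1 are gone.

For what comes now, energies are given in electronic energy at B3LYP-D3(BJ)/def2-SVP in the gas phase, unless something else is named, and a barrier is counted from the complex of the two partners, and the bond orders are of Wiberg's kind, in the IAO basis.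

Keep your eye on C3 and C4, and on O1 and C9. In the calculation, at 2% of the stretch of the path in which the bonds change the electronic energy at B3LYP-D3(BJ)/def2-SVP in the gas phase is 15.0 kcal/mol above the complex of the two partners, with C3-C4 at 2.54 Å (bond order 0.08), O1-C9 at 2.54 Å (0.06).

How high is the climb on the way to the new bonds C3-C4 and O1-C9? You get a barrier in electronic energy above the complex of the two partners at B3LYP-D3(BJ)/def2-SVP in the gas phase that comes to 18.7 kcal/mol. Right beside it stands a barrier in electronic energy above the complex of the two partners at ωB97M-V/def2-TZVP//B3LYP-D3(BJ)/def2-SVP in the gas phase that comes to 20.2 kcal/mol.

Where does the transition state lie? The transition state lies at 23% of the stretch of the path in which the bonds change.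

How far have the bond changes come there? Judged by how far the bond changes have come at the transition state, 18% on average (under 40% early, over 60% late), the transition state is early; the per cent of the stretch says where it lies on the way, which is another measure. The path has a single stage.

And where do C3-C4 and O1-C9 stand once the transition state lies behind you? On the computed path, at 48% of the stretch of the path in which the bonds change the electronic energy at B3LYP-D3(BJ)/def2-SVP in the gas phase is 8.1 kcal/mol above the complex of the two partners, with C3-C4 at 1.92 Å (bond order 0.65), O1-C9 at 2.12 Å (0.44).

Mind you, the point at 48% of that stretch is not the path's end: its energy stands 81.1 kcal/mol above the minimum at the product end of the path. The path as a whole has a -73.0 kcal/mol reaction energy in electronic energy between the minima at the two ends of the path at B3LYP-D3(BJ)/def2-SVP in the gas phase.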